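Study notes, barrier of one saddle point. Drawing first: `CO[C@@H:2]([CH:9]=[CH2:3])[CH2:7][C:8](Cl)=[CH2:4]>>CO/[CH:2]=[CH:9]/[CH2:3][CH2:4][C:8](Cl)=[CH2:7]`. C2 carries the methoxy group, one hydrogen and the alkene arm made of C9 and C3, and it is joined to the methylene carbon C7. C7 leads to C8, which carries the chlorine and is doubly bonded to C4. C3 and C4 are both bare methylene ends, with no substituent on either.

The step drawn here, read from left to right, is a Cope rearrangement. C3-C4 forms and C2-C7 breaks in the same step. C3-C9 drops to a single bond and C9-C2 rises to a double bond, which puts the methoxy group on an alkene carbon in the product. On the other side, C8-C4 drops to a single bond and C7-C8 rises to a double bond, and the chlorine stays on C8. The reacting atoms form a ring of six atoms at the transition state, in the boat shape.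

Open questions for these notes: how high is the saddle point above the reactant, what happens to that number as the kind of energy changes, and where does the step end?

The setting, unless another is named: electronic energy, ωB97M-V/def2-TZVP//B3LYP-D3(BJ)/def2-SVP, the gas phase, with a barrier measured from the reactant at its lowest located minimum.

For the bare electronic energy, the calculation gives a barrier that comes to 42.8 kcal/mol in electronic energy above the reactant at its lowest located minimum at ωB97M-V/def2-TZVP//B3LYP-D3(BJ)/def2-SVP in the gas phase. Zero-point energy is the vibrational energy that a molecule holds at the absolute zero of temperature. With that term included, the step has a barrier that comes to 41.9 kcal/mol in electronic energy with zero-point energy above the reactant at its lowest located minimum at ωB97M-V/def2-TZVP//B3LYP-D3(BJ)/def2-SVP in the gas phase. Same comparison at the geometry level: at B3LYP-D3(BJ)/def2-SVP in the gas phase, electronic energy with zero-point energy in place of electronic energy moves the barrier, counted from the reactant at its lowest located minimum, by 0.9 kcal/mol: the two values count as about the same.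

Enthalpy is the next kind along, and here the step has a barrier that comes to 41.3 kcal/mol in enthalpy above the reactant at its lowest located minimum at ωB97M-V/def2-TZVP//B3LYP-D3(BJ)/def2-SVP in the gas phase. Again at the geometry level, at B3LYP-D3(BJ)/def2-SVP in the gas phase, enthalpy in place of electronic energy lowers the barrier, counted from the reactant at its lowest located minimum, by 1.5 kcal/mol.

Now free energy, where the step comes out with a barrier that comes to 43.5 kcal/mol in free energy (harmonic, 1 atm) above the reactant at its lowest located minimum at ωB97M-V/def2-TZVP//B3LYP-D3(BJ)/def2-SVP in the gas phase. Its companion at the geometry level is this clause: at B3LYP-D3(BJ)/def2-SVP in the gas phase, free energy (harmonic, 1 atm) in place of electronic energy moves the barrier, counted from the reactant at its lowest located minimum, by 0.7 kcal/mol: the two values count as about the same. Treating the low modes differently brings a barrier that comes to 42.9 kcal/mol in free energy (low modes after Grimme, 1 atm) above the reactant at its lowest located minimum at ωB97M-V/def2-TZVP//B3LYP-D3(BJ)/def2-SVP in the gas phase.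

Last knob, the standard state. The harmonic treatment then has a barrier that comes to 43.5 kcal/mol in free energy (harmonic, 1 M) above the reactant at its lowest located minimum at ωB97M-V/def2-TZVP//B3LYP-D3(BJ)/def2-SVP in the gas phase. The low-mode treatment has a barrier that comes to 42.9 kcal/mol in free energy (low modes after Grimme, 1 M) above the reactant at its lowest located minimum at ωB97M-V/def2-TZVP//B3LYP-D3(BJ)/def2-SVP in the gas phase.

Now the far end of the path. The step has a -10.3 kcal/mol reaction energy in electronic energy between the minima at the two ends of the path at B3LYP-D3(BJ)/def2-SVP in the gas phase. It also has a -9.3 kcal/mol reaction energy in electronic energy between the minima at the two ends of the path at ωB97M-V/def2-TZVP//B3LYP-D3(BJ)/def2-SVP in the gas phase.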